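`CC(C)C[C@H](NC(=O)c1ccc(C(C)(C)C)cc1)C(=O)N1NC[C@@H:5]2[C@H]1C(=O)[CH2:3][N:1]2[C:4]([c:2]1cccc[cH:7]1)=[O:6]`

I start with the rings. I see two five-membered rings fused along one carbon-carbon bond, and C5 is one end of that bond. One ring holds a pair of bonded nitrogens, and one of them carries a long acyl side chain. The other ring holds N1, C3, C5 and a ketone carbon bonded to C3. On N1 sits a benzoyl group: C4 bears O6 and the phenyl ring through C2.

`CC(C)C[C@H](NC(=O)c1ccc(C(C)(C)C)cc1)C(=O)N1NC[C@@H:5]2[C@H]1C(=O)[CH2:3][N:1]2[C:4]([c:2]1cccc[cH:7]1)=[O:6]`

The moving part is C4-N1. No bond forms or breaks: this is a rotation around the bond from carbon to nitrogen of a tertiary amide. I check what flanks N1 in its ring, and I find C3 and C5. At the start C5 stands on the side of O6, and at the end C3 does. OrbMol v2 (a neural network potential) yielded energies and coordinates.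

The forecaster began at the axis, a benzoyl group on a ring amine, and reasoned that turning it had to break the overlap between the nitrogen lone pair and the carbonyl. It took an ordinary tertiary amide in the gas phase as its reference and then cut that cost for three reasons: the phenyl at C2 donated into the carbonyl and competed with nitrogen, the ketone beside C3 drew electron density from N1, and the strained bicyclic frame already pushed N1 toward a pyramid while the phenyl stayed turned out of the amide plane. It pictured the saddle point with N1 pyramidal, its lone pair roughly in the carbonyl plane, and the phenyl free to conjugate fully with the carbonyl. It placed the phenyl beside the open methylene C3 at the start and against the methine C5 and its fused ring at the end. It charged the end a little steric energy for that swap, partly repaid by a weak contact between O6 and the acidic hydrogens on C3. It also judged that the axis would stretch at the transition state as its partial double bond character was lost.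

Now I turn to the calculation. C4-N1 is 1.37 Å at the start, 1.45 Å in the transition structure and 1.37 Å at the end. For the axis at the saddle point the forecast stood at 1.44 Å, 0.01 Å too short. The potential aims to copy ωB97M-V in def2-TZVPD. I follow the atoms around the axis next. The angle sum at N1 goes from 354° at the start to about 330° in the transition state and to 360° at the end. At the saddle point both groups on N1 lean toward O6, one on each face of the carbonyl plane. At the saddle point the torsion angle O6-C4-N1-C3 comes to 61°; it is about 155° at the start and about -5° at the end. The torsion angle O6-C4-N1-C5 runs from about 5° at the start to -60° at the transition state and to about 170° at the end. I move out to the phenyl side. C4-C2 comes to 1.49 Å in the transition structure, against 1.50 Å at the start and 1.50 Å at the end. C4-C2 turns as well on the way, and the tilt about C4-C2, counted from flat, goes from about 45° at the start to about 5° at the transition state and to about 50° at the end. Gas-phase electronic energy is meant, counted from the first minimum. The path takes a climb of 10.6 kcal/mol to the saddle point. The path began from a single initial conformer. On the barrier the forecaster named 13.5 kcal/mol, which is 2.9 kcal/mol too high. Counted from the start, the final form is 1.3 kcal/mol higher, and I read off 9.3 kcal/mol for the reverse step. On end minus start the forecaster named 1.0 kcal/mol, which is 0.3 kcal/mol too low. Only one of the two ways over the top was followed.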